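`C[c:6]1[cH:5][cH:3]c(=O)o[cH:7]1.CC(C)(C)[C:2]#[CH:4]`

What happens to the barrier when the group on C2 of the alkyne is changed from tert-butyl to oxazol-2-yl? Let us put both reactions on the board, unhurried. The tert-butyl member is `C[c:6]1[cH:5][cH:3]c(=O)o[cH:7]1.CC(C)(C)[C:2]#[CH:4]>>CC(C)(C)[C:2]1=[CH:4][C@@H:3]2C(=O)O[C@H:7]1[C:6](C)=[CH:5]2`, and the oxazol-2-yl member is `C[c:6]1[cH:5][cH:3]c(=O)o[cH:7]1.c1coc([C:2]#[CH:4])n1>>C[C:6]1=[CH:5][C@H:3]2C(=O)O[C@@H:7]1[C:2](c1ncco1)=[CH:4]2`. The ring partner `Cc1ccc(=O)oc1` is the same in both, and we vary the alkyne alone, from `C#CC(C)(C)C` to `C#Cc1ncco1`.

Now we read the drawings. In the ring, C3 stands next to the carbonyl carbon and C7 next to the ring oxygen. Two bonds form, C3-C4 and C7-C2. The group we change therefore sits directly on C2, an atom that gains a bond. C4, the alkyne carbon beside it, carries a hydrogen and gains the other new bond.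

We have two questions to take in turn. How high is each barrier, and what do the two new bonds look like at each transition state? We start with the energies: barriers are counted from the separated molecules; unless something else is named they are given in electronic energy, in the gas phase, at ωB97M-V/def2-TZVP//B3LYP-D3(BJ)/def2-SVP. For our pair, going from the tert-butyl member to the oxazol-2-yl member lowers the barrier in electronic energy above the separated molecules at ωB97M-V/def2-TZVP//B3LYP-D3(BJ)/def2-SVP in the gas phase by 5.6 kcal/mol, from 23.7 kcal/mol to 18.1 kcal/mol.

Now for the bonds, with one convention on the board: bond orders are Wiberg bond orders in the IAO basis, at B3LYP-D3(BJ)/def2-SVP. We start at C2, the carbon that holds the group. How does C7-C2 stand against C3-C4 with tert-butyl in place? In the calculation, at the transition state of the tert-butyl member, C3-C4 and C7-C2 are about equally far along. And with the oxazol-2-yl ring on C2? Here, C7-C2 and C3-C4 are about equally far along at the transition state of the oxazol-2-yl member.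

Let us set the two members side by side, bond by bond. As computed, the two members are about the same in the mean share of their change in bond order that the two forming bonds have made, the share of its change in bond order that C3-C4 has made, the share of its change in bond order that C7-C2 has made and the synchronicity, all at the transition state. Where on the path do these saddle points lie? We find that the transition state is early in both members.

Then the end of the step: where does each member finish? For the two products, the reaction energy in electronic energy between the separate, relaxed molecules of the two sides at ωB97M-V/def2-TZVP//B3LYP-D3(BJ)/def2-SVP in the gas phase for the tert-butyl member, -41.2 kcal/mol, is higher than that for the oxazol-2-yl member, -47.4 kcal/mol. A second pair of barriers stands beside the one we began with: the barrier in electronic energy above the separated molecules at B3LYP-D3(BJ)/def2-SVP in the gas phase for the oxazol-2-yl member, 13.8 kcal/mol, is lower than that for the tert-butyl member, 19.7 kcal/mol.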